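`COc1cc[c:1]([O:6]/[C:5](C(F)(F)F)=[N:2]/C)cc1>>COc1cc[c:1]([N:2](C)[C:5](C(F)(F)F)=[O:6])cc1`

`C/[N:2]=[C:5](\C(F)(F)F)[O:6][c:1]1ccc([N+](=O)[O-])cc1>>C[N:2]([C:5](C(F)(F)F)=[O:6])[c:1]1ccc([N+](=O)[O-])cc1`

Each of the two reactions drawn here, read from left to right, is a Chapman rearrangement.

The two structures differ at a single ring position: the methoxy member carries a methoxy group there, and the nitro member carries a nitro group. In each reactant, a benzene ring is attached at C1 to oxygen O6, and O6 is joined to the imidate carbon C5. C5 bears a trifluoromethyl group and is double-bonded to N2, which carries a methyl group. Each reactant is therefore an aryl imidate. The same bonds change in both reactions. C1-N2 forms and C1-O6 breaks, so the ring carbon C1 exchanges its oxygen for a nitrogen. In the same step, O6-C5 rises to a double bond and C5-N2 drops to a single bond. The changed group stands on the ring carbon para to C1, with two ring carbons between that position and C1 on either side of the ring. The carbon that bears it is neither one of the reacting atoms nor bonded to one. Each product is a tertiary amide: N2 bears the methyl group, the aryl ring through C1, and the carbonyl carbon C5. C5 is double-bonded to O6 and keeps its trifluoromethyl group. The methoxy member gives the para-methoxyphenyl amide, and the nitro member gives the para-nitrophenyl amide.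

No structure is optimised anew for either level: the geometries are those of B3LYP-D3(BJ)/def2-SVP; the barriers are told in electronic energy, in the gas phase; two barriers that lie 1.0 kcal/mol or less apart count as too close to call; either member's barrier starts from the reactant at its lowest located minimum.

At B3LYP/def2-SVP the barrier is 46.4 kcal/mol for the methoxy member and 40.8 kcal/mol for the nitro member: the two lie 5.6 kcal/mol apart, and the nitro member has the lower barrier.

The methoxy member's barrier stands at 45.8 kcal/mol and the nitro member's at 40.5 kcal/mol at B3LYP-D3(BJ)/def2-SVP; between the two lies a gap of 5.3 kcal/mol, the nitro member being the lower.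

Going from B3LYP/def2-SVP to B3LYP-D3(BJ)/def2-SVP, the barrier of the methoxy member moves by -0.6 kcal/mol, that of the nitro member by -0.3 kcal/mol; the gap between the two, counted as the nitro member's barrier less the methoxy member's, changes from -5.6 kcal/mol to -5.3 kcal/mol, by 0.3 kcal/mol.

Over 178 counted pairs, made of 132 reactions of this class, the same change of level moves a barrier by 0.2 kcal/mol in the median and a pair's gap by 0.2 kcal/mol, sizes without sign; eight of ten gaps move by 0.8 kcal/mol or less; the order that is called at B3LYP/def2-SVP, in 94 pairs, stands at B3LYP-D3(BJ)/def2-SVP in 86, is turned round in none and is too close to call in 8; this pair is among those counted.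

When a further pair of the class is taken up, the estimate of the gap at B3LYP-D3(BJ)/def2-SVP is the gap at B3LYP/def2-SVP, to within 0.8 kcal/mol in eight cases of ten; against a gap's 0.2 kcal/mol, a barrier's own median move is 0.2 kcal/mol: no more; how true either level is lies outside these numbers.

With 0.3 kcal/mol, the move of this pair's gap lies within the 0.8 kcal/mol that eight of ten keep; the nitro member has the lower barrier at B3LYP/def2-SVP and at B3LYP-D3(BJ)/def2-SVP alike: the order holds.

How often such an estimate holds was counted on some computed cases of the class; for further cases it may hold less often.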